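Which groups sit on the reacting atoms in `C/[N:2]=[N+:9](\C)[N-:6]C(=O)C(F)(F)F.C[Se][CH:5]=[CH2:7]>>C[Se][C@H:5]1[N:2](C)[N:9](C)[N:6](C(=O)C(F)(F)F)[CH2:7]1`? The first partner is a chain of three nitrogens. Its end atom N2 carries a methyl group and is joined by a double bond to the central atom N9, which carries a second methyl group and the formal positive charge. The other end atom, N6, carries the formal negative charge and a trifluoroacetyl group. The carbonyl carbon of that group is bonded to N6, and the trifluoromethyl group is bonded to the carbonyl carbon.

What does the second partner bring? It is a vinyl group on selenium, and the selenium carries a methyl group. C5 is the vinyl carbon bonded to selenium and holds one hydrogen. C7 is the methylene end, and a double bond joins the two carbons.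

Which atoms become bonded? Read from the product, N2 is joined to C5 and N6 is joined to C7. The selenium-bearing carbon thus meets the methylated end of the chain, and the methylene end meets the acylated end. N2-C5 forms and N6-C7 forms in the same step. N2-N9 drops to a single bond, and C5-C7 drops to a single bond. Every atom of both partners stands in the product.

What does the product look like? It is a saturated ring of five atoms, three nitrogens in a row and two carbons. Along the row the nitrogens keep their substituents: methyl, methyl, trifluoroacetyl. The selenium group stays on its ring carbon, which now holds four different groups and is drawn as a stereocentre. Every ring nitrogen is neutral as drawn, and the formal charges of the first partner are gone.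

What shape does the step take on its way between these structures? The saddle point has the endo shape.

No structure was relaxed in a solvent: each number there rests on single points at the gas-phase geometries and is set against the gas phase; energies are electronic, at B3LYP-D3(BJ)/def2-SVP, the barrier counted from the complex of the two partners; 0.5 kcal/mol or less counts as about the same. The calculation gives this step a barrier of 16.1 kcal/mol in the gas phase.

For acetonitrile, the conductor-like model raises the barrier by 2.6 kcal/mol; SMD raises it by 2.5 kcal/mol. For toluene, the conductor-like model raises the barrier by 1.4 kcal/mol; SMD raises it by 0.8 kcal/mol. Acetonitrile leaves the barrier 1.2 kcal/mol above where toluene leaves it, both in the conductor-like model.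

Charges are IAO charges. The labelled atoms are N2, N9 and N6 of the nitrogen chain and C5 and C7 of the vinyl group; at them N2-C5 and N6-C7 form, and N2-N9 and C5-C7 drop to single bonds. Signs aside, the labelled atoms bear 0.31 e less charge at the transition state than at the reactant end of the path. Take 100 steps computed alike whose labelled atoms bear over 0.10 e less charge, signs aside, at the transition state: acetonitrile in the conductor-like model lowers the barrier in 31 of them, leaves it about the same in 35 and raises it in 34; this step is among the 34 with the higher barrier; in SMD acetonitrile raises this step's barrier.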